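What sits on the atoms that react? The step as drawn is `O=[N+]([O-])c1cccc([N:9]=[N+:1]=[N-:5])c1.CO[CH:6]=[CH2:7]>>CO[C@H:6]1[N:9](c2cccc([N+](=O)[O-])c2)[N:1]=[N:5][CH2:7]1`. The azide chain runs N9, N1, N5. N9 carries the aryl ring, and a nitro group stands meta to it on that ring. N5 is the bare end of the chain, with no group on it. Across the alkene, C6 bears the methoxy group and one hydrogen, while C7 is a methylene end.

The step drawn here, read from left to right, is a 1,3-dipolar cycloaddition of an azide to an alkene.

Which bonds must change? N9-C6 forms and N5-C7 forms, so a ring of five atoms closes from N9, N1, N5, C7 and C6. C6-C7 drops to a single bond, and so does N9-N1. The product keeps the aryl ring on N9 and the methoxy group on C6.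

Before any number is admitted, what could be argued from these structures alone? The forecaster reasoned that both reactants would lose conjugation and that the dipole would have to bend. It expected the pairing of an electron-poor aryl azide with an electron-rich enol ether to bring the barrier down. The forecaster reasoned that the new carbon-nitrogen single bonds would be paid for with an alkene pi bond and part of the azide's pi system. For the energy of the whole step, the forecaster reasoned that two new single bonds would replace two pi interactions. It thought that the weak nitrogen-nitrogen linkage and some lost aryl conjugation would take a share back. A clearly exothermic step should result.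

Those are arguments, so what has to be settled next is the height of the climb, and against what it is counted. The level is ωB97M-V/def2-TZVP//B3LYP-D3(BJ)/def2-SVP in the gas phase, the energies are given in electronic energy and a barrier is counted from the separated molecules, unless something else is named. The calculation arrives at a barrier that comes to 18.8 kcal/mol in electronic energy above the separated molecules at ωB97M-V/def2-TZVP//B3LYP-D3(BJ)/def2-SVP in the gas phase. The blind forecast of 16.0 kcal/mol for the barrier in electronic energy above the separated molecules at ωB97M-V/def2-TZVP//B3LYP-D3(BJ)/def2-SVP in the gas phase proved 2.8 kcal/mol too low.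

How much of that figure hangs on the method? The barrier in electronic energy above the separated molecules in the gas phase, always with the saddle point and the minima on both sides as optimised at B3LYP-D3(BJ)/def2-SVP, comes to 11.6 kcal/mol at B3LYP-D3(BJ)/def2-SVP, 9.6 kcal/mol at B3LYP-D3(BJ)/6-31G(d), 11.6 kcal/mol at PBE0-D3(BJ)/def2-SVP, 15.9 kcal/mol at ωB97X-D/def2-SVP and 18.8 kcal/mol at ωB97M-V/def2-TZVP. Each of these can be set against the level of the geometry itself. For the change of basis set, from B3LYP-D3(BJ)/def2-SVP to B3LYP-D3(BJ)/6-31G(d)//B3LYP-D3(BJ)/def2-SVP the barrier, counted from the separated molecules, falls by 2.0 kcal/mol; both barriers are in electronic energy in the gas phase. With a change of functional, from B3LYP-D3(BJ)/def2-SVP to PBE0-D3(BJ)/def2-SVP//B3LYP-D3(BJ)/def2-SVP the barrier, counted from the separated molecules, moves by 0.0 kcal/mol: the two values count as about the same; both barriers are in electronic energy in the gas phase. The remaining comparison on the same basis set is this one: from B3LYP-D3(BJ)/def2-SVP to ωB97X-D/def2-SVP//B3LYP-D3(BJ)/def2-SVP the barrier, counted from the separated molecules, rises by 4.3 kcal/mol; both barriers are in electronic energy in the gas phase.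

Where does the step lead? It ends with a reaction energy of -25.4 kcal/mol in electronic energy between the minima at the two ends of the path at ωB97M-V/def2-TZVP//B3LYP-D3(BJ)/def2-SVP in the gas phase. A second figure is a reaction energy of -20.3 kcal/mol in electronic energy between the minima at the two ends of the path at B3LYP-D3(BJ)/def2-SVP in the gas phase. The step also carries a reaction energy of -32.0 kcal/mol in electronic energy between the separate, relaxed molecules of the two sides at ωB97M-V/def2-TZVP//B3LYP-D3(BJ)/def2-SVP in the gas phase. The blind forecast of -25.0 kcal/mol for the reaction energy in electronic energy between the separate, relaxed molecules of the two sides at ωB97M-V/def2-TZVP//B3LYP-D3(BJ)/def2-SVP in the gas phase proved 7.0 kcal/mol too high.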